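`CC/[CH:1]=[N+:2](/C)[CH2-:6].CS[C:9]#[CH:8]>>CC[C@@H:1]1[N:2](C)[CH2:6][C:9](SC)=[CH:8]1`

`CC/[CH:1]=[N+:2](/C)[CH2-:6].CO[C:9]#[CH:8]>>CC[C@@H:1]1[N:2](C)[CH2:6][C:9](OC)=[CH:8]1`

Taken from left to right as drawn, the one reaction is a 1,3-dipolar cycloaddition of an azomethine ylide to an alkyne and so is the other.

Same start in both: the methylthio member and the methoxy member each have the azomethine ylide on the left-hand side, with ethyl on C1, methyl on N2, C6 as a methylene end, a formal plus on N2 and a formal minus on C6. Its partner on the left is a terminal alkyne: C8 carries hydrogen, C9 carries the group, and C8-C9 is a triple bond. The right-hand side of each member is one molecule, with a five-membered ring running C1, N2, C6, C9, C8 and back to C1.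

The bond changes are the same for both members. Two new bonds: C1-C8 forms and C6-C9 forms. Nothing breaks outright. C1-N2 drops to a single bond, C8-C9 is a double bond on the right, and the formal charges on N2 and C6 are gone.

The one changed group: methylthio, joined to C9 through sulfur, in the methylthio member; methoxy, joined to C9 through oxygen, in the methoxy member. On the left it sits directly on C9, an alkyne carbon whose bonds change, next to C8. On the right it is on that same C9, now a ring carbon between C6 and C8.

A reaction energy is, for both members, the difference between the separate, relaxed molecules of the two sides, left-hand side subtracted from right-hand side; which member has the lower, that is the more negative, reaction energy is said only for differences above 1.0 kcal/mol; the four reaction energies are electronic energies, computed at B3LYP-D3(BJ)/def2-SVP; the four numbers rest on the structures optimised in the gas phase.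

In the gas phase the methylthio member shows a reaction energy of -86.3 kcal/mol, the methoxy member one of -94.4 kcal/mol; the difference comes to 8.1 kcal/mol, and the lower value belongs to the methoxy member.

The reaction energies in a conductor-like polarizable continuum model of acetonitrile are -83.2 kcal/mol (the methylthio member) and -90.9 kcal/mol (the methoxy member): a difference of 7.7 kcal/mol, and the methoxy member lies lower.

The methoxy member's reaction energy less the methylthio member's equals the energy of an exchange on paper, in which the methoxy member's reaction runs forwards and the methylthio member's backwards.

On going from the gas phase to the conductor-like model of acetonitrile the reaction energy of the methylthio member shifts by +3.1 kcal/mol, the one of the methoxy member by +3.5 kcal/mol; that takes the difference from -8.1 kcal/mol to -7.7 kcal/mol: a change of 0.4 kcal/mol.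

In this class, where 545 pairs of 374 reactions are counted, by size, reaction energies shift by 4.2 kcal/mol in the median and differences change by 0.8 kcal/mol; eight in ten differences change by no more than 1.5 kcal/mol; 468 pairs can be ranked in the gas phase, and in the conductor-like model of acetonitrile the ranking is unchanged in 444, reversed in none and lost, as too close, in 24; this pair is part of that count.

Given a further pair from this class, no correction is applied: the difference in the gas phase is taken over in the conductor-like model of acetonitrile, and eight times out of ten that misses by 1.5 kcal/mol or less; the ranking is kept in 444 of 468 ranked pairs; for a single reaction energy the median shift is 4.2 kcal/mol, two times the difference's 0.8 kcal/mol or more; whether the continuum model is right in itself, these counts do not say.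

The rule, applied to this pair, misses by 0.4 kcal/mol, within the 1.5 kcal/mol allowed; the ranking is the same both times: the methoxy member lies lower in the gas phase and in the conductor-like model of acetonitrile.

How often such an estimate holds was counted on some computed cases of the class; for further cases it may hold less often.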